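The forecaster could see the structures and which bonds change, and it could see no number from the calculation: no energy, no length, no charge. The drawn step is `Cc1ccc[n:8]c1.C1CC[CH:3]([Br:5])C1>>Cc1ccc[n+:8]([CH:3]2CCCC2)c1.[Br-:5]`. As drawn, from left to right, this step is a Menshutkin-type alkylation of an azine at nitrogen by an alkyl halide. Partner A is `Cc1ccc[n:8]c1`, which bears N8, and partner B is `[Br:5][CH:3]1CCCC1`, which bears C3 and Br5.

Partner A is a six-membered ring holding one nitrogen and carrying one methyl group. Partner B is a five-membered carbon ring carrying one bromine. The methyl group stands on the ring carbon two bonds away from N8, and no bond to it changes. The new bond N8-C3 forms and C3-Br5 breaks. Two neutral molecules go in, and a cation with a positive formal charge on N8 comes out beside a bromide anion.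

The forecaster pictured N8 attacking C3 from the back side. It reasoned that neutral partners would climb toward separated charge and end as an ion pair above the neutral complex. It concluded that the transition state should lie past the midpoint of the path and so be late. The forecaster expected C3-Br5 to be stretched considerably at that point. The forecaster expected N8-C3 to be well on toward its product length. The forecaster reasoned that three things should push the barrier up: the secondary carbon, the charge separation and a modest nucleophile.

Now to the calculation, and to the saddle point between the two ends of the path. The optimised structure has a single imaginary frequency of 292i cm-1. Of the stretching of the two forming and breaking bonds in the imaginary mode, N8-C3 makes up 50%.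

Take the new bond next. The computed saddle point has N8-C3 at 2.44 Å at the transition state, and the path ends with N8-C3 at 1.49 Å at the product end of the path. The blind forecast of 2.12 Å for N8-C3 at the transition state was 0.32 Å too short.

Then comes the bond to the bromine. Here the path starts with C3-Br5 at 2.03 Å at the reactant end of the path and reaches C3-Br5 at 2.67 Å at the transition state. The forecast of 2.50 Å for C3-Br5 was 0.17 Å too short.

Lengths are one measure, and bond orders are another. The bond orders are of Wiberg's kind, in the IAO basis and the charges are IAO charges. The saddle point carries N8-C3 with a bond order of 0.19 at the transition state and C3-Br5 with a bond order of 0.39. N8-C3 has covered 20% of the way to its product bond order, and C3-Br5 has covered 58% of the way to its product bond order. The two forming and breaking bonds have made 39% of their change in bond order on average. The blind forecast that the transition state would be late does not hold: the transition state is early.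

What about the sequence of the two bond changes? Along the path N8-C3 lags behind C3-Br5, and along the path the bonds change in one stage. The calculation also assigns a synchronicity of 0.52 at the transition state.

The charges can be followed atom by atom. On the bromine the path has Br5 with a charge of -0.19 e at the reactant end of the path and Br5 with a charge of -0.71 e at the transition state. On the carbon under attack it has C3 with a charge of -0.08 e at the reactant end of the path and C3 with a charge of 0.12 e at the transition state. On the ring nitrogen it has N8 with a charge of -0.33 e at the reactant end of the path and N8 with a charge of -0.24 e at the transition state.

That leaves the energy, the number a synthetic chemist looks for in a step like this. What follows is electronic energy at B3LYP-D3(BJ)/ma-def2-SVP (with p functions on hydrogen) in a conductor-like polarizable continuum model of acetonitrile wherever nothing else is named, with each barrier counted from the complex of the two partners; the geometries were optimised in that medium too. The cost of bringing each partner to its transition-state shape comes in here. The electronic distortion energy of partner B at B3LYP-D3(BJ)/ma-def2-SVP (with p functions on hydrogen) in a conductor-like polarizable continuum model of acetonitrile, 17.9 kcal/mol, is larger than that of partner A, 0.1 kcal/mol. Against that cost stands an electronic interaction energy of -8.0 kcal/mol between the two distorted partners at the transition state at B3LYP-D3(BJ)/ma-def2-SVP (with p functions on hydrogen) in a conductor-like polarizable continuum model of acetonitrile. Over the whole step the calculation has a reaction energy in electronic energy between the minima at the two ends of the path at B3LYP-D3(BJ)/ma-def2-SVP (with p functions on hydrogen) in a conductor-like polarizable continuum model of acetonitrile that comes to -23.6 kcal/mol. The blind forecast that the ion pair would end above the neutral complex does not hold at this level.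

The climb itself comes out as a barrier of 15.6 kcal/mol in electronic energy above the complex of the two partners at B3LYP-D3(BJ)/ma-def2-SVP (with p functions on hydrogen) in a conductor-like polarizable continuum model of acetonitrile. The blind forecast of 26.0 kcal/mol for the barrier in electronic energy above the complex of the two partners at B3LYP-D3(BJ)/ma-def2-SVP (with p functions on hydrogen) in a conductor-like polarizable continuum model of acetonitrile was 10.4 kcal/mol too high.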